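`Fc1ccc2c(c1)[C:4](=[O:2])CCS2.[IrH+:6]<-1<-2<-3<-4<-5(<-[c]6([c-]4([c]1([c]2([c]63C)C)C)C)C)[O:7]CC[NH:1]5C`

Both sides of this step keep the methylated carbon ring on Ir6, the ethylene bridge from N1 to O7, the methyl group on N1, and the fluorinated benzene ring fused to the sulfur ring. Here are a thiochromanone and an iridium hydride complex: `Fc1ccc2c(c1)[C:4](=[O:2])CCS2.[IrH+:6]<-1<-2<-3<-4<-5(<-[c]6([c-]4([c]1([c]2([c]63C)C)C)C)C)[O:7]CC[NH:1]5C>>Fc1ccc2c(c1)[C@@H:4]([OH:2])CCS2.[Ir+:6]1<-2<-3<-4<-5(<-[c]6(C)[c]2([c]3(C)[c]4(C)[c-]65C)C)[N:1](CC[O:7]1)C`. The energies and geometries rest on a neural network potential, OrbMol v2. Reading the metal first, Ir6 holds H6, O7 and N1, and N1 holds H1. The ligands on Ir6 at the start include pentamethylcyclopentadienyl and an amino alkoxide. The charges drawn on the metal and on its ring cancel, and the complex is neutral. On the other partner, C4 carries O2 by a double bond and sits in a six-membered ring that also holds the sulfur. What happens here is the reduction of a carbonyl group by an iridium hydride and the amine bound beside it. As the drawing has it, C4-H6 and O2-H1 form, and Ir6-H6 and N1-H1 break. This is one step of the cycle, from a complex taken as formed. At the start and at the end the two drawn molecules form one complex.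

The forecaster saw the structures, the type of step, the method and a remark on the start, and no number. The forecaster took the electron-rich metal hydride to hand H6 to the electrophilic C4 while the acidic proton H1 on N1 went to O2. It reasoned that the methylated ring and the anionic alkoxide both pushed electrons onto iridium, which made Ir6-H6 hydridic and argued for a low barrier. Against that, it judged the ketone less eager, with C4 conjugated to an aryl ring fed by the ring sulfur, and with that conjugation lost on reduction. It pictured a concerted but asynchronous six-membered saddle point, hydride leading and proton following, reached from a start already held by a hydrogen bond from H1 to O2, which added to the climb. For the energy change it weighed the new carbon-hydrogen and oxygen-hydrogen bonds against the unsaturated metal amide, eased by nitrogen donation to iridium and by the alcohol staying hydrogen-bonded, and it settled on a step slightly uphill. At the saddle point it expected the new bond from C4 to H6 to be still long and the bond from Ir6 to H6 to be stretched only moderately.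

First, the hydrogen leaving the metal. In the reactant form Ir6-H6 is 1.59 Å, at the saddle point 1.97 Å. For Ir6-H6 at the saddle point the guess came to 1.73 Å, 0.24 Å too short. Next, the same hydrogen arriving on carbon. C4-H6 is 1.22 Å at the saddle point and 1.10 Å in the product form. The guess of 1.55 Å for C4-H6 at the saddle proved 0.33 Å too long. The hydride still bridges metal and carbon at the transition state, nearer to carbon, while the proton is on the move. The proton comes after that. N1-H1 passes from 1.02 Å in the reactant form to 1.13 Å at the transition state. The angle N1-H1-O2 is 170° in the transition structure. No length is given for O2-H1 in the transition state, where the method is less sure. In the product form O2-H1 reads 0.98 Å. The heavy atoms follow along. At the transition state O2-C4 comes to 1.32 Å; it is 1.22 Å in the reactant form and 1.41 Å in the product form. Ir6-N1 comes to 2.10 Å at the saddle point, against 2.15 Å in the reactant form and 1.97 Å in the product form. Ir6-O7 is 2.08 Å in the reactant form, 2.00 Å at the saddle point and 1.97 Å in the product form.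

Now the energies. OrbMol v2 approximates ωB97M-V/def2-TZVPD; a small network taught at that level on similar steps corrected its electronic energies. The electronic energies hold no zero-point energy. The zero is the starting form, in gas-phase electronic energy. The calculation finds a climb of 15.5 kcal/mol to the saddle point. A single arrangement and conformer of the partners was followed, and a lower one may exist. On the barrier the forecaster offered 10.0 kcal/mol, which is 5.5 kcal/mol too low. The step ends 1.9 kcal/mol above its start. That leaves 13.6 kcal/mol for the reverse step. The guess for the end minus the start, 3.0 kcal/mol, was 1.1 kcal/mol too high.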